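Start with the drawing: `C/[C:5](=[CH:7]/[C:6](c1ccc([N+](=O)[O-])cc1)=[O:3])[O:2][CH:4]=O>>C[C:5](/[CH:7]=[C:6](/c1ccc([N+](=O)[O-])cc1)[O:3][CH:4]=O)=[O:2]`. C5 carries a methyl group and is double-bonded to C7, and through O2 it holds a formyl group, whose carbon is C4. C7 bears one hydrogen and is joined to C6. C6 carries the carbonyl oxygen O3 and a para-nitrophenyl ring. The formyl group has to leave O2 and land on O3: O3-C4 forms and O2-C4 breaks. In the same step C5-O2 rises to a double bond and C6-C7 rises to a double bond, while O3-C6 drops to a single bond and C7-C5 drops to a single bond.

The step drawn here, read from left to right, is a 1,5-shift of an acyl group between the two oxygens of an enol ester of a 1,3-dicarbonyl compound.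

How high is the barrier to this move? And which number does "the barrier" mean: which kind of energy, which level, which medium?

Unless something else is named, an energy here is an electronic energy at ωB97M-V/def2-TZVP on geometries from B3LYP-D3(BJ)/def2-SVP in the gas phase, and a barrier is counted from the reactant at its lowest located minimum. The step costs an 11.9 kcal/mol barrier in electronic energy above the reactant at its lowest located minimum at ωB97M-V/def2-TZVP//B3LYP-D3(BJ)/def2-SVP in the gas phase. Next in line stands an 11.5 kcal/mol barrier in electronic energy with zero-point energy above the reactant at its lowest located minimum at ωB97M-V/def2-TZVP//B3LYP-D3(BJ)/def2-SVP in the gas phase. The enthalpy gives an 11.0 kcal/mol barrier in enthalpy above the reactant at its lowest located minimum at ωB97M-V/def2-TZVP//B3LYP-D3(BJ)/def2-SVP in the gas phase.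

The free energy of activation is the free-energy difference between the saddle point and the reactant, the quantity that enters a rate. The harmonic treatment gives a 12.7 kcal/mol barrier in free energy (harmonic, 1 atm) above the reactant at its lowest located minimum at ωB97M-V/def2-TZVP//B3LYP-D3(BJ)/def2-SVP in the gas phase. A separate treatment of the low modes gives a 12.3 kcal/mol barrier in free energy (low modes after Grimme, 1 atm) above the reactant at its lowest located minimum at ωB97M-V/def2-TZVP//B3LYP-D3(BJ)/def2-SVP in the gas phase. Switching the standard state gives a 12.7 kcal/mol barrier in free energy (harmonic, 1 M) above the reactant at its lowest located minimum at ωB97M-V/def2-TZVP//B3LYP-D3(BJ)/def2-SVP in the gas phase and a 12.3 kcal/mol barrier in free energy (low modes after Grimme, 1 M) above the reactant at its lowest located minimum at ωB97M-V/def2-TZVP//B3LYP-D3(BJ)/def2-SVP in the gas phase.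

Now the geometries stay and the method behind the energy is swapped. On the geometries optimised at B3LYP-D3(BJ)/def2-SVP, the saddle point's and those of the minima on both sides, the barrier in electronic energy above the reactant at its lowest located minimum in the gas phase comes to 10.6 kcal/mol at B3LYP-D3(BJ)/def2-SVP, 10.1 kcal/mol at B3LYP-D3(BJ)/def2-TZVP, 13.7 kcal/mol at M06-2X/6-311+G(d,p), 13.6 kcal/mol at M06-2X/def2-TZVP and 11.9 kcal/mol at ωB97M-V/def2-TZVP. Each of these can be set against the level that made the geometries. Within the same functional, in electronic energy in the gas phase, the change from B3LYP-D3(BJ)/def2-SVP to B3LYP-D3(BJ)/def2-TZVP//B3LYP-D3(BJ)/def2-SVP moves the barrier, counted from the reactant at its lowest located minimum, by 0.6 kcal/mol, which counts as about the same. Turning to another functional, in electronic energy in the gas phase, the change from B3LYP-D3(BJ)/def2-SVP to M06-2X/6-311+G(d,p)//B3LYP-D3(BJ)/def2-SVP raises the barrier, counted from the reactant at its lowest located minimum, by 3.1 kcal/mol, and in electronic energy in the gas phase, the change from B3LYP-D3(BJ)/def2-SVP to M06-2X/def2-TZVP//B3LYP-D3(BJ)/def2-SVP raises the barrier, counted from the reactant at its lowest located minimum, by 3.0 kcal/mol.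

Last comes the medium, with two solvents and two continuum models. For the first solvent, going from the gas phase to a conductor-like polarizable continuum model of acetonitrile at B3LYP-D3(BJ)/def2-SVP, in electronic energy, moves the barrier, counted from the reactant at its lowest located minimum, by 0.0 kcal/mol, which counts as about the same. With the second model, going from the gas phase to the SMD (solvation model based on density) continuum model of acetonitrile at B3LYP-D3(BJ)/def2-SVP, in electronic energy, moves the barrier, counted from the reactant at its lowest located minimum, by 0.3 kcal/mol, which counts as about the same. For the second solvent, going from the gas phase to a conductor-like polarizable continuum model of toluene at B3LYP-D3(BJ)/def2-SVP, in electronic energy, moves the barrier, counted from the reactant at its lowest located minimum, by 0.0 kcal/mol, which counts as about the same. With the second model again, going from the gas phase to the SMD (solvation model based on density) continuum model of toluene at B3LYP-D3(BJ)/def2-SVP, in electronic energy, moves the barrier, counted from the reactant at its lowest located minimum, by 0.4 kcal/mol, which counts as about the same.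

Where does the step lead? It ends with a 0.4 kcal/mol reaction energy in electronic energy between the minima at the two ends of the path at B3LYP-D3(BJ)/def2-SVP in the gas phase. The path shows a 0.6 kcal/mol reaction energy in electronic energy between the minima at the two ends of the path at ωB97M-V/def2-TZVP//B3LYP-D3(BJ)/def2-SVP in the gas phase.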